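The (methoxycarbonyl)methyl member: `[CH3:6][OH:4].COC(=O)C[N:8]=[CH2:2]>>[CH2:6]=[O:4].COC(=O)C[NH:8][CH3:2]`. The isopropyl member: `[CH3:6][OH:4].CC(C)[N:8]=[CH2:2]>>[CH2:6]=[O:4].CC(C)[NH:8][CH3:2]`.

The pair shown is made of two reactions of a single class: from left to right as drawn, an uncatalysed transfer of two hydrogens from an alcohol to an imine each time.

A single group separates the two structures: N8 carries a (methoxycarbonyl)methyl group in the (methoxycarbonyl)methyl member and an isopropyl group in the isopropyl member. The left-hand side of each reaction holds methanol and an imine, with N8 double-bonded to the methylene carbon C2. The right-hand side holds formaldehyde and a secondary amine, in which N8 bears a hydrogen, a methyl group and the varied group. In both reactions, H6-C2 and H4-N8 form, while H6-C6 and O4-H4 break. C2-N8 drops to a single bond, and C6-O4 rises to a double bond. On both sides the varied group sits directly on N8, an atom whose bonds change. The ester group of the (methoxycarbonyl)methyl member stands one methylene carbon away from N8.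

Only the medium changes; the reaction energies stay electronic and at B3LYP-D3(BJ)/def2-SVP; the four numbers rest on the structures optimised in the gas phase; for both members the reaction energy is taken between the separate, relaxed molecules of the two sides, right-hand side less left-hand side; reaction energies are ranked with their signs, the more negative being the lower, and not ranked at 1.0 kcal/mol or less apart. The (methoxycarbonyl)methyl member has a reaction energy of -8.3 kcal/mol in the gas phase, the isopropyl member one of -3.7 kcal/mol, so that the (methoxycarbonyl)methyl member lies 4.6 kcal/mol lower. In a conductor-like polarizable continuum model of acetonitrile the (methoxycarbonyl)methyl member shows a reaction energy of -6.6 kcal/mol, the isopropyl member one of -2.7 kcal/mol: the (methoxycarbonyl)methyl member is lower in reaction energy by 3.9 kcal/mol. Run the isopropyl member's reaction forwards and the (methoxycarbonyl)methyl member's backwards, on paper: the energy of that exchange is the isopropyl member's reaction energy less the (methoxycarbonyl)methyl member's. From the gas phase to the conductor-like model of acetonitrile, +1.7 kcal/mol is the shift of the (methoxycarbonyl)methyl member's reaction energy and +1.0 kcal/mol that of the isopropyl member's; with its sign, the difference is +4.6 kcal/mol before and +3.9 kcal/mol after the change, 0.7 kcal/mol apart. For this class the count runs over 133 pairs, which draw on 123 reactions: by size, reaction energies shift by 0.6 kcal/mol in the median and differences change by 0.5 kcal/mol; eight in ten differences change by no more than 1.0 kcal/mol; for the 91 pairs that can be ranked in the gas phase, the ranking in the conductor-like model of acetonitrile is the same in 89, reversed in none and too close to call in 2; this pair is part of that count. For a pair of the class that was not counted, take the difference as it stands in the gas phase and use that value in the conductor-like model of acetonitrile: eight pairs out of ten stay within 1.0 kcal/mol; of the 91 ranked pairs the ranking survives in 89; the 0.5 kcal/mol of a difference compares with 0.6 kcal/mol for a reaction energy on its own: larger, though not double; the accuracy of the continuum model is not what these counts test. Carried over unchanged, this pair's difference would be off by 0.7 kcal/mol, within the 1.0 kcal/mol allowed; the (methoxycarbonyl)methyl member stays the lower member, in the gas phase and in the conductor-like model of acetonitrile.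

How often such an estimate holds was counted on some computed cases of the class; for further cases it may hold less often.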